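Let us put `C=[C:3](C)[NH:6][C:2](C(C)(C)C)=[O:4]` on the board and read what sits around the reacting atoms. N6 carries one hydrogen and is bonded to two carbons. One is C3, a vinylic carbon that bears a methyl group and a terminal methylene group. The other is C2, the carbonyl carbon, which carries a tert-butyl group and is double-bonded to O4. In the product, `[H]/[N:6]=[C:2](\C(C)(C)C)[O:4][C:3](=C)C`, the isopropenyl group sits on oxygen, and nitrogen keeps its hydrogen.

So what has to change between the two drawings? C3-N6 breaks and C3-O4 forms. C2-N6 rises to a double bond, and C2-O4 drops to a single bond. The atoms C3, N6, C2 and O4 make up a ring of four at the saddle point, with C3 held between nitrogen and oxygen. How long are its two contacts there?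

The calculation gives C3-O4 at 1.85 Å and C3-N6 at 1.93 Å at the transition state. To ask how much bonding stands behind those distances we need a convention: by bond order is meant the Wiberg bond order in the IAO basis, by charge the IAO charge, at B3LYP-D3(BJ)/def2-SVP on the data set's geometries. With that, the calculation gives a bond order of 0.47 for C3-O4 at the transition state and a bond order of 0.47 for C3-N6. On the share of change in each: C3-O4 has made 50% of its change in bond order, and C3-N6 has made 55% of its change in bond order. And the two bonds of the amide frame, which only shift in order? There we find a bond order of 1.57 for C2-N6 and a bond order of 1.32 for C2-O4. Do the four changes keep pace with one another? The calculation gives a synchronicity of 0.95 at the transition state. Which side does this picture look like? By the calculation, the transition state is central.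

How is charge spread over the three atoms that share the migrating carbon's bonds? The calculation puts 0.25 e on C3 at the transition state, with -0.44 e on N6 and -0.44 e on O4.

Now we can ask about energies, and a word on bookkeeping is needed: unless something else is named, an energy here is an electronic energy at B3LYP-D3/TZVP in the gas phase, and a barrier is counted from the reactant as the data set optimised it on its own. The energies are the RGD1 data set's own, at B3LYP-D3/TZVP; the set assigned the saddle point to this reaction with a trained classifier and reports no path followed from it at a DFT level; bond orders and charges are ours, at B3LYP-D3(BJ)/def2-SVP on the data set's geometries. How high is the climb to this four-membered arrangement? The calculation gives a barrier in electronic energy at B3LYP-D3/TZVP in the gas phase (above the reactant as the data set optimised it on its own) that comes to 62.9 kcal/mol. How do amide and imidate compare? Here the calculation gives a 19.4 kcal/mol reaction energy in electronic energy at B3LYP-D3/TZVP in the gas phase (between the molecules of the two sides, each as the data set optimised it on its own). And for the way back, from oxygen to nitrogen, the calculation gives a 43.4 kcal/mol reverse barrier in electronic energy at B3LYP-D3/TZVP in the gas phase (above the product as the data set optimised it on its own).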